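`[H]/[N:6]=[N:5]/[N:2]=[CH2:3]`

A: Take the ring of four atoms in which the bonds change at the saddle point: N2, C3, N6 and N5. The open chain `[H]/[N:6]=[N:5]/[N:2]=[CH2:3]` carries a methylene end at C3 and an N-H end at N6, and the product `[N:2]1=[N:5][NH:6][CH2:3]1` joins the two.

B: Then the list of bonds, please, read from the drawings.

A: C3-N6 forms. C3-N2 drops to a single bond. N5-N2 rises to a double bond. N5-N6 drops to a single bond. The hydrogen stays on N6 throughout, and C3 keeps both of its hydrogens.

B: One new bond and three bonds that trade their order, all inside a chain of four heavy atoms. How high is the climb to that closure? And how does the number move when the level changes?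

A: The convention comes ahead of any number: unless something else is named, an energy here is an electronic energy at B3LYP-D3(BJ)/def2-SVP in the gas phase, and a barrier is counted from the minimum at the reactant end of the path. The saddle point and the minima on both sides were optimised at that level; every other level is a single point on those geometries.

B: Good. Start with the geometry's own level, then the same name without its dispersion term, then the other one.

A: For the closure of the chain, the calculation gives a barrier of 35.8 kcal/mol in electronic energy above the minimum at the reactant end of the path at B3LYP-D3(BJ)/def2-SVP in the gas phase. Next comes a barrier of 35.8 kcal/mol in electronic energy above the minimum at the reactant end of the path at B3LYP/def2-SVP//B3LYP-D3(BJ)/def2-SVP in the gas phase. The third calculation gives a barrier of 34.6 kcal/mol in electronic energy above the minimum at the reactant end of the path at ωB97M-V/def2-TZVP//B3LYP-D3(BJ)/def2-SVP in the gas phase.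

B: And where does the four-membered product land against the open chain?

A: In the same order of levels, the calculation gives a 9.0 kcal/mol reaction energy in electronic energy between the minima at the two ends of the path at B3LYP-D3(BJ)/def2-SVP in the gas phase. Then it gives a 9.0 kcal/mol reaction energy in electronic energy between the minima at the two ends of the path at B3LYP/def2-SVP//B3LYP-D3(BJ)/def2-SVP in the gas phase. The third level yields a 5.0 kcal/mol reaction energy in electronic energy between the minima at the two ends of the path at ωB97M-V/def2-TZVP//B3LYP-D3(BJ)/def2-SVP in the gas phase.

B: Now the barriers again, each as a shift against the level of the geometry. Which way does each go?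

A: According to the calculation, set against B3LYP-D3(BJ)/def2-SVP, B3LYP/def2-SVP//B3LYP-D3(BJ)/def2-SVP moves the barrier, counted from the minimum at the reactant end of the path, by 0.0 kcal/mol, which counts as about the same, both in electronic energy in the gas phase.

B: And the last level?

A: There, by the calculation, set against B3LYP-D3(BJ)/def2-SVP, ωB97M-V/def2-TZVP//B3LYP-D3(BJ)/def2-SVP lowers the barrier, counted from the minimum at the reactant end of the path, by 1.2 kcal/mol, both in electronic energy in the gas phase.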